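`COC(=O)C[N+:2](=[CH2:1])[O-:4].C[C:7]#[CH:5]>>COC(=O)C[N:2]1[CH2:1][CH:5]=[C:7](C)[O:4]1`

`CC[N+:2](=[CH2:1])[O-:4].C[C:7]#[CH:5]>>CC[N:2]1[CH2:1][CH:5]=[C:7](C)[O:4]1`

The two reactions drawn here belong to one class: read from left to right, each is a 1,3-dipolar cycloaddition of a nitrone to an alkyne.

The single change between the two structures lies on N2: the (methoxycarbonyl)methyl member carries a (methoxycarbonyl)methyl group there, the ethyl member an ethyl group. In each member a methylene carbon joins the group to N2; beyond that carbon, the ethyl member ends in a methyl group and the (methoxycarbonyl)methyl member in a methyl ester group. In both members the nitrone has C1 as a methylene end, doubly bonded to N2; N2 bears the positive formal charge and O4 the negative one. The partner in both is the alkyne propyne, with the terminal carbon C5 triply bonded to C7, which bears a methyl group. Two bonds form in both reactions: C1-C5 and O4-C7. C1-N2 drops to a single bond, and C5-C7 drops from a triple to a double bond. N2 takes no new bond, but it is directly bonded to C1 and O4, the two nitrone atoms that do; the changed group stands on this atom. Each product is a neutral ring of five atoms, N2, C1, C5, C7 and O4, with a methyl group on C7 and the varied group on N2.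

Gaps of 1.0 kcal/mol or less are left uncalled; the zero of both barriers is the separated molecules; all barriers here are electronic energies from one level, B3LYP-D3(BJ)/def2-SVP; the geometries come from the gas phase for both media.

In the gas phase, the (methoxycarbonyl)methyl member has a barrier of 5.5 kcal/mol and the ethyl member one of 8.8 kcal/mol; between the two lies a gap of 3.3 kcal/mol, the (methoxycarbonyl)methyl member being the lower.

The (methoxycarbonyl)methyl member's barrier stands at 8.0 kcal/mol and the ethyl member's at 10.9 kcal/mol in a conductor-like polarizable continuum model of toluene; the (methoxycarbonyl)methyl member's is the lower by 2.9 kcal/mol.

With the change of medium the (methoxycarbonyl)methyl member's barrier moves by +2.5 kcal/mol and the ethyl member's by +2.1 kcal/mol; with its sign, as the ethyl member's barrier less the (methoxycarbonyl)methyl member's, the gap reads +3.3 kcal/mol and then +2.9 kcal/mol: a move of 0.4 kcal/mol.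

Across 334 counted pairs of 339 reactions in this class, the same change of medium moves a barrier by 2.2 kcal/mol in the median and a pair's gap by 0.2 kcal/mol, sizes without sign; eight of ten gaps move by 0.5 kcal/mol or less; of the 224 pairs whose gap is called in the gas phase, the order in the conductor-like model of toluene is the same in 210, the reverse in none and too close to call in 14; this pair is one of those counted.

For a further pair of this class, the gap in the conductor-like model of toluene is estimated as the gap in the gas phase, plus or minus 0.5 kcal/mol in eight cases of ten; the barriers themselves move at least twice as far: 2.2 kcal/mol in the median against 0.2 kcal/mol; these numbers leave aside how near the continuum model comes to the truth.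

This pair's own move of the gap, 0.4 kcal/mol, lies within the 0.5 kcal/mol that covers eight cases of ten; the order of the two holds, with the (methoxycarbonyl)methyl member the lower in the gas phase as in the conductor-like model of toluene.

How often such an estimate holds was counted on some computed cases of the class; for further cases it may hold less often.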